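Three bonds to track in `C[B:9](C)[O:2][CH:1]=[CH2:5].Clc1ccccc1[CH:4]=[O:8]>>C[B:9](C)[O:8][C@@H:4](c1ccccc1Cl)[CH2:5][CH:1]=[O:2]`: C5-C4 forms, B9-O8 forms, O2-B9 breaks. As drawn, from left to right, this step is an aldol addition of a boron enolate to an aldehyde over a ring of six in which boron passes from the enolate's oxygen to the aldehyde's. Partner A is `[CH2:5]=[CH:1][O:2][B:9](C)C`, which bears C1, O2, C5 and B9, and partner B is `[O:8]=[CH:4]c1ccccc1Cl`, which bears C4 and O8.

I read the structures atom by atom. In partner A, C5 is a methylene end, double-bonded to C1. C1 carries O2, and O2 carries B9, which also holds two methyl groups. In partner B, C4 is double-bonded to O8 and carries one hydrogen and a benzene ring. The ring carbon next to the one bearing C4 has a chlorine on it. Three more bonds have to adjust in the drawing. C1-O2 rises to a double bond. C5-C1 drops to a single bond. O8-C4 drops to a single bond. In the product, C4 holds four different groups: hydrogen, O8, the ring and C5.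

Now I walk around the reacting atoms: C1, O2, B9, O8, C4, C5, and back to C1. That is a ring of six atoms, and at the transition state the calculation has it as a chair.

How long are the three bonds there? The optimised structure has C5-C4 at 2.21 Å and B9-O8 at 1.56 Å and O2-B9 at 1.54 Å at the transition state. For scale, the path opens with O2-B9 measuring 1.38 Å at the reactant end of the path. It closes with B9-O8 measuring 1.37 Å at the product end of the path and C5-C4 measuring 1.53 Å.

Next, how far has each bond come? Charges are IAO charges and bond orders are Wiberg bond orders in the IAO basis, at B3LYP-D3(BJ)/def2-SVP. C5-C4 has made 35% of its change in bond order at the transition state. B9-O8 has made 56% of its change in bond order, and O2-B9 has made 34% of its change in bond order. B9-O8 is further along than O2-B9 at the transition state. Where does that put the whole structure on the path? On average the three forming and breaking bonds stand at 41% of their change in bond order at the transition state, and the saddle point is central.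

Which way does charge move between the partners? Partner B has given up 0.06 e of charge at the transition state, and partner A has taken up 0.06 e of charge at the transition state. And the frontier orbitals? The gap from the HOMO of partner A to the LUMO of partner B at B3LYP-D3(BJ)/def2-SVP, 4.7 eV, is smaller than the gap from the HOMO of partner B to the LUMO of partner A at B3LYP-D3(BJ)/def2-SVP, 7.2 eV.

I turn to energies now. Unless something else is named, barriers are counted from the separated molecules and given in electronic energy, in the gas phase, at ωB97M-V/def2-TZVP//B3LYP-D3(BJ)/def2-SVP. What does it cost to bend each partner into shape? The electronic distortion energy of partner A at B3LYP-D3(BJ)/def2-SVP in the gas phase, 41.7 kcal/mol, is larger than that of partner B, 8.7 kcal/mol. Opposite that cost stands an electronic interaction energy of -53.8 kcal/mol between the two distorted partners at the transition state at B3LYP-D3(BJ)/def2-SVP in the gas phase.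

How high is the climb? The calculation gives a barrier that comes to 1.9 kcal/mol in electronic energy above the separated molecules at ωB97M-V/def2-TZVP//B3LYP-D3(BJ)/def2-SVP in the gas phase. The same saddle point also carries a barrier that comes to 6.8 kcal/mol in electronic energy above the complex of the two partners at ωB97M-V/def2-TZVP//B3LYP-D3(BJ)/def2-SVP in the gas phase. Where does the step end? It closes with a reaction energy that comes to -27.1 kcal/mol in electronic energy between the separate, relaxed molecules of the two sides at ωB97M-V/def2-TZVP//B3LYP-D3(BJ)/def2-SVP in the gas phase.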